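On seeing `[CH3:6]/[C:9](N)=C(/N)[N:2]=[O:7]` set beside `[CH3:6][N:2]([O-:7])C(N)=[C:9]=[NH2+]`, the forecaster thought of a shift of a methyl group from one end of a three-atom chain to the other. As drawn, the methyl carbon C6 is bonded to the alkene carbon C9 in the reactant. C9 also bears an amino group and is doubly bonded to a carbon that carries a second amino group and the nitroso nitrogen N2. In the product C6 is bonded to N2, whose oxygen O7 is drawn with a negative formal charge, and C9 has become the middle carbon of a cumulated unit that ends in a positively charged nitrogen. The bond C6-C9 breaks and the bond C6-N2 forms, and N2-O7 drops to a single bond in the drawing.

The forecaster reasoned that a saturated carbon would have to pass through a three-centre arrangement, partly bonded to C9 and to N2 at once. It reasoned that an alkyl carbon has neither a lone pair nor a pi orbital to support such a bridge, so that the arrangement should cost a great deal of energy. The forecaster pictured the migrating group as a stretched methyl fragment caught between its two partners. The need to build a charge-separated product with no solvent around it was expected to add to the cost. From both arguments the forecaster concluded that the barrier should be high. The forecaster judged the product to lie energetically above the neutral reactant, and it reasoned that this should push the transition state toward the product side. The new bond to N2 was therefore expected to be rather developed at the saddle point, and the old bond to C9 was expected to be well stretched. For both bonds the forecaster guessed lengths clearly beyond those of ordinary single bonds, and it thought that the breaking bond would be the somewhat longer of the two.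

Geometry is the natural place to begin. The methyl carbon starts with a C6-C9 distance of 1.50 Å at the reactant end of the path, and the optimised saddle point has a C6-C9 distance of 2.22 Å at the transition state. For this breaking bond, the forecast of 2.10 Å for C6-C9 is 0.12 Å shorter than the calculated value and counts as a hit. On the other side of the migrating carbon the calculation finds a C6-N2 distance of 2.07 Å, and the finished bond has a C6-N2 distance of 1.47 Å at the product end of the path. The blind forecast of 2.00 Å for C6-N2 at the transition state is 0.07 Å shorter than the calculated value and counts as a hit.

How far has the bonding itself changed at these distances? Throughout, bond orders are Wiberg bond orders in the IAO basis and charges are IAO charges, at B3LYP-D3(BJ)/def2-SVP. The saddle point shows a C6-C9 bond order of 0.40 at the transition state and a C6-N2 bond order of 0.39. The nitroso unit takes part as well, with an N2-O7 bond order of 1.50. Expressed as progress, C6-C9 has made 63% of its change in bond order, and C6-N2 has made 40% of its change in bond order. In the computed path along the path the bonds change in one stage, and the two forming and breaking bonds have made 52% of their change in bond order on average at the transition state. Regarding the place of the saddle point along the path, the blind forecast that the transition state would be late does not hold: the transition state is central.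

The cost of reaching this arrangement remains to be asked. For what comes next, energies are given in electronic energy at ωB97M-V/def2-TZVP//B3LYP-D3(BJ)/def2-SVP in the gas phase, unless something else is named, and a barrier is counted from the minimum at the reactant end of the path. Between the two end points the calculation gives a reaction energy of 33.1 kcal/mol in electronic energy between the minima at the two ends of the path at ωB97M-V/def2-TZVP//B3LYP-D3(BJ)/def2-SVP in the gas phase. The climb to the three-centre structure is a barrier in electronic energy above the minimum at the reactant end of the path at ωB97M-V/def2-TZVP//B3LYP-D3(BJ)/def2-SVP in the gas phase that comes to 86.8 kcal/mol. On the height of this climb, the blind forecast of 60.0 kcal/mol for the barrier in electronic energy above the minimum at the reactant end of the path at ωB97M-V/def2-TZVP//B3LYP-D3(BJ)/def2-SVP in the gas phase lies 26.8 kcal/mol under the calculated value.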